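What can be read off the drawing before any number is asked for? The reactant `C/[CH:6]=[C:8](/N)[C:7](=[O:5])[NH:1]C` is a secondary amide. Its nitrogen N1 carries a methyl group and a hydrogen and is bonded to the carbonyl carbon C7, which bears O5. C7 is joined to C8, and C8 holds a primary amino group and a double bond to C6. C6 carries a methyl group and one hydrogen. In the product `C[CH:6]([C:8](N)=[C:7]=[O:5])[NH:1]C` the nitrogen has moved. N1-C6 forms. N1-C7 breaks. C8-C6 drops to a single bond, and C7-C8 rises to a double bond, so that C8, C7 and O5 stand in a cumulated row. The four atoms N1, C7, C8 and C6 make up the ring of the transition state.

What would one expect from this alone? The forecaster reasoned that the lone pair of N1 would add to C6 and push electron density onto C8 and O5. It thought that only with this charge on C8 would the bond from C7 to N1 become a leaving-group bond. The forecaster therefore expected the new bond to be made ahead of the loss of the old one, and it expected a path with two recognizable stages around one transition state. The forecaster argued that an amide should be worth much more than the cumulated product, so that the transition state should come late. It expected the small ring, the loss of the amide's conjugation and the unfavourable reaction energy to add up to a high barrier.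

Each of these guesses needs a number. What do the numbers mean? For the energies, energies are given in electronic energy at B3LYP-D3(BJ)/def2-SVP in the gas phase, unless something else is named, and a barrier is counted from the minimum at the reactant end of the path. For the bonds, the bond orders are of Wiberg's kind, in the IAO basis and the charges are IAO charges.

Where do the nitrogen's two bonds stand on the way up? The calculation gives this answer: 25% into the stretch of the path in which the bonds change, the electronic energy at B3LYP-D3(BJ)/def2-SVP in the gas phase stands at 61.6 kcal/mol above the minimum at the reactant end of the path; N1-C6 is 2.09 Å long (bond order 0.30), N1-C7 is 1.50 Å long (0.93).

How high is the top? The calculation gives a barrier of 66.1 kcal/mol in electronic energy above the minimum at the reactant end of the path at B3LYP-D3(BJ)/def2-SVP in the gas phase. A second functional on the same geometry gives a barrier of 66.4 kcal/mol in electronic energy above the minimum at the reactant end of the path at ωB97M-V/def2-TZVP//B3LYP-D3(BJ)/def2-SVP in the gas phase. On the height, the blind forecast of 50.0 kcal/mol for the barrier in electronic energy above the minimum at the reactant end of the path at B3LYP-D3(BJ)/def2-SVP in the gas phase came out 16.1 kcal/mol too low.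

Where on the path does that top lie? By the calculation, the transition state comes at 32% of the stretch of the path in which the bonds change. On its position, the blind forecast that the transition state would be late does not hold: judged by how far the bond changes have come, the transition state is central.

Next to look at is the same pair of bonds beyond the top, where the nitrogen should be judged by what it still holds of C7. There the calculation finds that 75% into the stretch of the path in which the bonds change, the electronic energy at B3LYP-D3(BJ)/def2-SVP in the gas phase stands at 42.8 kcal/mol above the minimum at the reactant end of the path; N1-C6 is 1.50 Å long (bond order 0.94), N1-C7 is 1.97 Å long (0.34).

Does the path show a pause between the two events? On its shape, the blind forecast that the path would run in two stages does not hold: the path has a single stage.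

The last thing to know is the sequence. The calculation finds that N1-C6 is half changed at 31% of the stretch of the path in which the bonds change, and that N1-C7 is half changed at 47% of that stretch. On the sequence, the blind forecast that N1-C6 would change before N1-C7 along the path has the numbers leaning in its favour: they put N1-C6 ahead, though not by enough on every measure for a firm call.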